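`CCO[C:4]1=[CH:2][CH:1]=[CH:6][C:8](C)(C)[S:5]1>>CCO[C:4](/[CH:2]=[CH:1]\[CH:6]=[C:8](C)C)=[S:5]`

`C[C:8]1(C)[CH:6]=[CH:1][CH:2]=[C:4](c2ccccc2)[S:5]1>>C[C:8](C)=[CH:6]/[CH:1]=[CH:2]\[C:4](c1ccccc1)=[S:5]`

The two reactions drawn here belong to one class: read from left to right, each is a six-electron ring opening of a 2H-thiopyran, in which the bond from sulfur to the saturated ring carbon breaks, to an open-chain thiocarbonyl compound with a cis middle double bond.

The two reactants differ at one position: C4 bears an ethoxy group in the ethoxy member and a phenyl group in the phenyl member. Each reactant is a six-membered ring of one sulfur and five carbons, with two double bonds in the ring. In both members S5 links C4 and C8, the double bonds are C2-C4 and C1-C6, and C8 carries two methyl groups. The ethoxy group is joined to C4 through its oxygen, the phenyl group through a ring carbon. The reaction breaks S5-C8, and no bond forms between atoms that were unconnected. Around the ring, as drawn, S5-C4 rises to a double bond, C2-C4 drops to a single bond, C1-C2 rises to a double bond, C6-C1 drops to a single bond, and C8-C6 rises to a double bond. The changed group thus stands on an atom next to S5, one end of the breaking bond, and S5 separates that atom from C8, the other end. Each product is an open chain running from S5 through C4, C2, C1 and C6 to C8: a thionoester in the ethoxy member, a thioketone in the phenyl member.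

At 1.0 kcal/mol or less a gap counts as too close to call; either member's barrier starts from the reactant at its lowest located minimum; the numbers compared are barriers at B3LYP-D3(BJ)/def2-SVP in the gas phase; no structure is optimised anew for the other kind of energy: geometries and harmonic frequencies are those of B3LYP-D3(BJ)/def2-SVP; the zero-point-corrected energy is the electronic energy plus the zero-point energy of the harmonic vibrations.

The barriers in electronic energy are 16.4 kcal/mol for the ethoxy member and 24.7 kcal/mol for the phenyl member; the ethoxy member's is the lower by 8.3 kcal/mol.

In the zero-point-corrected energy one finds a barrier of 15.2 kcal/mol for the ethoxy member and of 23.3 kcal/mol for the phenyl member, a gap of 8.1 kcal/mol with the ethoxy member as the lower.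

The ethoxy member's barrier moves by -1.2 kcal/mol from electronic energy to the zero-point-corrected energy, the phenyl member's by -1.4 kcal/mol; with its sign, as the phenyl member's barrier less the ethoxy member's, the gap reads +8.3 kcal/mol and then +8.1 kcal/mol: a move of 0.2 kcal/mol.

With 263 pairs of 242 reactions of this class counted, the same change of the kind of energy moves a barrier by 1.3 kcal/mol in the median and a pair's gap by 0.1 kcal/mol, sizes without sign; eight of ten gaps move by 0.2 kcal/mol or less; counted over the 160 pairs whose gap is called in electronic energy: the same order in the zero-point-corrected energy in 158, the other order in none, too close to call in 2; this pair is one of those counted.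

Should a further pair of this class come up, the gap in the zero-point-corrected energy is usually found within 0.2 kcal/mol of the gap in electronic energy; against a gap's 0.1 kcal/mol, a barrier's own median move is 1.3 kcal/mol: twice as much or more; these numbers are on the change of the kind of energy alone, not on how true the harmonic treatment is.

The gap of this pair moves by 0.2 kcal/mol, which lies within the 0.2 kcal/mol of eight in ten; the pair's order holds: the ethoxy member has the lower barrier in electronic energy and in the zero-point-corrected energy.

How often such an estimate holds was counted on some computed cases of the class; for further cases it may hold less often.

With the geometries unchanged, a better level, ωB97M-V/def2-TZVP, gives electronic barriers of 25.4 kcal/mol for the ethoxy member and 32.5 kcal/mol for the phenyl member.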